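The forecaster could see the structures of the step, the bonds that change, the level and the medium; what it could not see was any computed energy, length or bond order. The reaction as drawn is `O=[C:3]=[CH:4]c1cccs1.FC(F)(F)c1cccc([CH:5]=[O:1])c1>>O=[C:3]1[C@@H:4](c2cccs2)[C@@H:5](c2cccc(C(F)(F)F)c2)[O:1]1`. The step drawn here, read from left to right, is a [2+2] cycloaddition of a ketene with a carbonyl compound to a beta-lactone. Partner A is `O=[C:3]=[CH:4]c1cccs1`, which bears C3 and C4, and partner B is `[O:1]=[CH:5]c1cccc(C(F)(F)F)c1`, which bears O1 and C5. In the drawing, C4 bears the thiophene ring, and C5 bears the aryl ring with its trifluoromethyl group. Two bonds form, C4-C5 and C3-O1. C4-C3 drops to a single bond, and C5-O1 drops to a single bond. The product holds a four-membered ring.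

The forecaster pictured the ketene as polarised, with an electrophilic C3 and a nucleophilic C4. It pictured the aldehyde as polarised the opposite way. The forecaster reasoned that the lone pair on O1 should add readily to C3 in the ketene plane. It expected C3-O1 to be the more advanced contact at the transition state. It expected C4-C5 to be still long, because C4 would have to reach C5 from out of that plane. The forecaster thought that the thiophene ring would stabilise the ketene itself as well as the negative character developing on C4, and that the ring would not lower the barrier much in net terms. The forecaster judged that the trifluoromethyl group would make C5 more electrophilic and O1 a poorer donor, and that these two effects would largely cancel. The forecaster reasoned that the closing four-membered ring and the loss of conjugation in the ketene should set the height of the barrier, with no acid or base catalyst present to ease it. The forecaster concluded from its two bond estimates that the transition state would be central.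

The optimised saddle point has a single imaginary frequency of 325i cm-1, and of the stretching of the two forming bonds in the imaginary mode, C3-O1 makes up 91%. Its carbon-carbon contact comes out with C4-C5 at 2.71 Å at the transition state. The forecast of 2.25 Å for C4-C5 is 0.46 Å shorter than the calculated value. On the oxygen side, the same structure has C3-O1 at 1.68 Å. The forecast of 1.85 Å for C3-O1 is 0.17 Å longer than the calculated value. For comparison, the finished ring has C4-C5 at 1.57 Å at the product end of the path and C3-O1 at 1.37 Å.

By bond order is meant the Wiberg bond order in the IAO basis, by charge the IAO charge, at B3LYP-D3(BJ)/def2-SVP. How far have the bonds come at the saddle point? The two forming bonds show a C4-C5 bond order of 0.12 at the transition state and a C3-O1 bond order of 0.53. The two bonds that start out double show a C4-C3 bond order of 1.37 and a C5-O1 bond order of 1.40. C4-C5 has made 13% of its change in bond order, and C3-O1 has made 51% of its change in bond order. The two forming bonds have made 32% of their change in bond order on average, and the calculation assigns the structure a synchronicity of 0.41 at the transition state. The blind forecast that the transition state would be central does not hold: the transition state is early.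

Next comes the electronic side of the encounter. The gap from the HOMO of partner A to the LUMO of partner B at B3LYP-D3(BJ)/def2-SVP, 3.3 eV, is smaller than the gap from the HOMO of partner B to the LUMO of partner A at B3LYP-D3(BJ)/def2-SVP, 5.9 eV. At the saddle point, partner A has taken up 0.06 e of charge at the transition state, and partner B has given up 0.06 e of charge at the transition state.

Turning to energies, what follows is electronic energy at ωB97M-V/def2-TZVP on geometries from B3LYP-D3(BJ)/def2-SVP in the gas phase wherever nothing else is named, with each barrier counted from the separated molecules. The whole step comes with a -31.0 kcal/mol reaction energy in electronic energy between the separate, relaxed molecules of the two sides at ωB97M-V/def2-TZVP//B3LYP-D3(BJ)/def2-SVP in the gas phase. Reaching the saddle point means deforming both molecules: the electronic distortion energy of partner A at B3LYP-D3(BJ)/def2-SVP in the gas phase, 21.3 kcal/mol, is larger than that of partner B, 5.5 kcal/mol. The two deformed molecules then meet with an electronic interaction energy of -14.6 kcal/mol between the two distorted partners at the transition state at B3LYP-D3(BJ)/def2-SVP in the gas phase. A continuum medium enters next: going from the gas phase to the SMD (solvation model based on density) continuum model of toluene at B3LYP-D3(BJ)/def2-SVP, in electronic energy, moves the barrier, counted from the separated molecules, by 0.7 kcal/mol, which counts as about the same. The remaining question is the height of the climb across the functionals. The barrier in electronic energy above the separated molecules in the gas phase, always with the saddle point and the minima on both sides as optimised at B3LYP-D3(BJ)/def2-SVP, comes to 12.1 kcal/mol at B3LYP-D3(BJ)/def2-SVP, 17.4 kcal/mol at B3LYP/6-31G(d), 17.6 kcal/mol at M06-2X/6-31G(d), 13.7 kcal/mol at PBE0-D3(BJ)/def2-TZVP and 21.1 kcal/mol at ωB97M-V/def2-TZVP. The blind forecast of 27.0 kcal/mol for the barrier in electronic energy above the separated molecules at ωB97M-V/def2-TZVP//B3LYP-D3(BJ)/def2-SVP in the gas phase lies 5.9 kcal/mol over the calculated value.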